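Look at what sits on the reacting atoms in `[H]/N=[CH:5]\[O:7]C.N=[C:4]=[N:8]N>>[H]/N=[C:4](/[N:8](N)/[CH:5]=N\[H])[O:7]C`: a methoxy group on C5 in one molecule, an amino group on N8 in the other. A carbon-nitrogen bond forms, a carbon-oxygen bond forms, a carbon-oxygen bond breaks and a carbon-nitrogen double bond becomes a single bond: this step and the other members of its class, steps that start from two molecules, taken from a public data set and computed anew, share this pattern of bonds. The class takes in which changing bonds share an atom and leaves out all else in a structure; in size the members go up to 10 non-hydrogen atoms. What is the molecule that holds C5? It is an imidate: C5 carries one hydrogen, a single bond to O7, the oxygen of the methoxy group, and a double bond to a nitrogen that bears one hydrogen. And its partner? It is a carbodiimide: C4 stands between two double bonds, one to N8 and one to a nitrogen that bears one hydrogen, and C4 itself carries no hydrogen. Which bonds change? N8-C5 forms, C4-O7 forms, C5-O7 breaks, and N8-C4 drops to a single bond. At the saddle point the reacting atoms C4, N8, C5 and O7 form a ring of four atoms. What is new in the product? C4 now bears O7 and N8 through single bonds, beside its double bond to nitrogen; N8 now bears C4, C5 and the amino group; C5 has N8 in the place of O7. Barriers from the separated molecules, in electronic energy, in the gas phase, on geometries optimised at B3LYP-D3(BJ)/def2-SVP. The barrier of this step: 47.8 kcal/mol at M06-2X/def2-TZVP; 45.3 kcal/mol at ωB97M-V/def2-TZVP; the move, -2.5 kcal/mol. That move has a median of -2.6 kcal/mol in its class (70 steps computed alike) and runs from -3.7 kcal/mol to -1.7 kcal/mol in eight of ten: this step lies inside that span. Take the barrier at M06-2X/def2-TZVP of a next step computed alike and add the median of its class; the barrier at ωB97M-V/def2-TZVP should lie within 1.1 kcal/mol of that: it held in eight of ten or more of these steps. This step itself: 47.8 kcal/mol at M06-2X/def2-TZVP against 45.3 kcal/mol at ωB97M-V/def2-TZVP, 2.5 kcal/mol apart; with the median added 45.2 kcal/mol, 0.1 kcal/mol apart: within the allowance. This step is one of the 70 steps counted.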